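`COc1cccc([C@@H:7]2[CH:5]=[CH:3][CH2:2][S@@:4](=O)[O:6]2)c1`

We draw the two structures side by side, and the single change is the group on C7: a 3-methoxyphenyl in one member, a 3-nitrophenyl in the other. The rest of the six-membered ring reads alike in both, with C7 joined to O6, O6 to S4, S4 to C2, C2 to C3, C3 double-bonded to C5, and C5 back to C7. We follow the methoxy structure, `COc1cccc([C@@H:7]2[CH:5]=[CH:3][CH2:2][S@@:4](=O)[O:6]2)c1`, and then the nitro structure, `O=[N+]([O-])c1cccc([C@H]2C=CC[S@](=O)O2)c1`.

In this step two bonds break, C2-S4 and C7-O6, and the ring falls apart into sulfur dioxide and a diene. On the way, C2-C3 and C5-C7 rise to double bonds, C3-C5 drops to a single bond, and O6-S4 rises to a double bond. The aryl group stands on C7, one end of a breaking bond. The methoxy or nitro group itself sits on the aryl ring, meta to the carbon joined to C7.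

What does this change do to the barrier? Does it touch C7-O6, at its own carbon, and does it reach C2-S4 across the ring? We need a scale for that, and here the level is ωB97M-V/def2-TZVP//B3LYP-D3(BJ)/def2-SVP in the gas phase and the energies are given in electronic energy, unless something else is named; a barrier is counted from the reactant at its lowest located minimum. The calculation gives a barrier of 20.7 kcal/mol in electronic energy above the reactant at its lowest located minimum at ωB97M-V/def2-TZVP//B3LYP-D3(BJ)/def2-SVP in the gas phase for the 3-methoxyphenyl member. Beside it stands a barrier of 21.7 kcal/mol in electronic energy above the reactant at its lowest located minimum at ωB97M-V/def2-TZVP//B3LYP-D3(BJ)/def2-SVP in the gas phase for the 3-nitrophenyl member. Set against each other, the barrier in electronic energy above the reactant at its lowest located minimum at ωB97M-V/def2-TZVP//B3LYP-D3(BJ)/def2-SVP in the gas phase of the 3-methoxyphenyl member lies 1.1 kcal/mol below that of the 3-nitrophenyl member.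

Now we look at the two transition states. The group stands on C7. The bond to ask about next is C7-O6, then C2-S4. How long is each, and what charge sits on the four atoms at their ends? For these quantities, bond orders are Wiberg bond orders in the IAO basis and charges are IAO charges, at B3LYP-D3(BJ)/def2-SVP. In the optimised structures, the two members are about the same in the C2-S4 distance, the C7-O6 distance, the charge on C2, the charge on C7, the charge on O6 and the charge on S4, all at the transition state.

Which of the two breaking bonds has come further in the methoxy structure? C7-O6 is further along than C2-S4 at the transition state of the 3-methoxyphenyl member. And where on the path does the saddle point sit? The transition state is central in both members.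

Where does the step end, once the diene and sulfur dioxide have parted? The reaction energy in electronic energy between the separate, relaxed molecules of the two sides at ωB97M-V/def2-TZVP//B3LYP-D3(BJ)/def2-SVP in the gas phase for the 3-nitrophenyl member, 6.1 kcal/mol, and that for the 3-methoxyphenyl member, 6.5 kcal/mol, are about the same. Then we come back to the barriers once more: the barrier in electronic energy above the reactant at its lowest located minimum at B3LYP-D3(BJ)/def2-SVP in the gas phase for the 3-nitrophenyl member, 15.9 kcal/mol, and that for the 3-methoxyphenyl member, 15.0 kcal/mol, are about the same.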